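`C[C:1](=O)[O:8]/[CH:7]=[C:9](/CC#N)[C:5](C)=[O:3]`

Question: what does replacing the cyanomethyl group on C9 by an isopropoxy group do to the barrier of this acyl shift, and what does the exchange do at the transition state?

The answer starts from the structures as drawn. The cyanomethyl member is `C[C:1](=O)[O:8]/[CH:7]=[C:9](/CC#N)[C:5](C)=[O:3]>>C[C:1](=O)[O:3]/[C:5](C)=[C:9](/CC#N)[CH:7]=[O:8]`. On the left an acetyl group, with C1 as its carbonyl carbon, sits on O8. O8 sits on C7, C7 is double-bonded to C9, and C9 is bonded to the ketone carbon C5, which carries O3 as its carbonyl oxygen and also a methyl group. The isopropoxy member, `CC(C)O/[C:9](=[CH:7]/[O:8][C:1](C)=O)[C:5](C)=[O:3]>>CC(C)O/[C:9]([CH:7]=[O:8])=[C:5](\C)[O:3][C:1](C)=O`, repeats this arrangement. The one difference is the group on C9: a methylene bearing a cyano group in the cyanomethyl member, an oxygen bearing an isopropyl group in the isopropoxy member.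

The acetyl group moves from O8 to O3: O3-C1 forms and O8-C1 breaks. In the same step C9-C7 and O3-C5 drop to single bonds, and C5-C9 and C7-O8 rise to double bonds. C9 is an end of neither the forming nor the breaking bond. It stands in the middle of the chain O8, C7, C9, C5, O3, two bonds away from each oxygen, and the varied group is attached right there.

The forecaster pictured the transition state as an acyl carbon straddling the two oxygens above a negatively charged fragment. It reasoned that C9 would be the site of highest electron density in that fragment. The forecaster expected the inductive pull of the cyanomethyl group to favour this fragment. It reasoned that the isopropoxy group would stabilize the reactant by conjugation and destabilize the transition state by donating its lone pair onto C9. The forecaster concluded that the cyanomethyl member would have the lower barrier and that a definite gap would separate the two.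

Energies are given in electronic energy at ωB97M-V/def2-TZVP//B3LYP-D3(BJ)/def2-SVP in the gas phase, unless something else is named, and a barrier is counted from the reactant at its lowest located minimum. On the order of the two barriers, the blind forecast that the cyanomethyl member would have the lower barrier does not hold: the barrier in electronic energy above the reactant at its lowest located minimum at ωB97M-V/def2-TZVP//B3LYP-D3(BJ)/def2-SVP in the gas phase for the isopropoxy member, 18.1 kcal/mol, is lower than that for the cyanomethyl member, 20.0 kcal/mol. The blind forecast of 4.0 kcal/mol for the gap by which the cyanomethyl member would lie below the other, both barriers taken in electronic energy above the reactant at its lowest located minimum at ωB97M-V/def2-TZVP//B3LYP-D3(BJ)/def2-SVP in the gas phase, came out 5.9 kcal/mol too large. The barrier in electronic energy above the reactant at its lowest located minimum at ωB97M-V/def2-TZVP//B3LYP-D3(BJ)/def2-SVP in the gas phase of the isopropoxy member lies 1.9 kcal/mol below that of the cyanomethyl member.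

Now the transition state of each member. By bond order is meant the Wiberg bond order in the IAO basis, at B3LYP-D3(BJ)/def2-SVP. The questions at the saddle point concern O3-C1, then O8-C1, then how evenly the two bonds change. The two members are about the same in the mean share of their change in bond order that the two forming and breaking bonds have made, the share of its change in bond order that O3-C1 has made, the share of its change in bond order that O8-C1 has made and the synchronicity, all at the transition state. As for the place of the saddle point on the path, the transition state is central in both members.

Next comes the end of the step. The reaction energy in electronic energy between the separate, relaxed molecules of the two sides at ωB97M-V/def2-TZVP//B3LYP-D3(BJ)/def2-SVP in the gas phase for the cyanomethyl member, 3.8 kcal/mol, is higher than that for the isopropoxy member, 0.1 kcal/mol.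

The last comparison returns to the barriers. The barrier in electronic energy above the reactant at its lowest located minimum at B3LYP-D3(BJ)/def2-SVP in the gas phase for the cyanomethyl member, 18.0 kcal/mol, is higher than that for the isopropoxy member, 16.2 kcal/mol.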